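The tert-butyl member is drawn as `CC(C)(C)/[CH:3]=[N+:2](/C)[O-:9].[CH2:4]=[CH2:8]>>CC(C)(C)[C@@H:3]1[N:2](C)[O:9][CH2:8][CH2:4]1`, and the 4-fluorophenyl member as `C/[N+:2]([O-:9])=[CH:3]/c1ccc(F)cc1.[CH2:4]=[CH2:8]>>C[N:2]1[O:9][CH2:8][CH2:4][C@H:3]1c1ccc(F)cc1`. One class holds both reactions shown: taken from left to right as drawn, either one is a 1,3-dipolar cycloaddition of a nitrone to an alkene.

Both reactions share their alkene, ethene, whose two methylene ends are C4 and C8, and both share the reacting unit of the nitrone: C3 doubly bonded to N2, with O9 and a methyl group on N2. N2 carries a formal positive charge and O9 a formal negative charge. Each left-hand side consists of two separate molecules, and each right-hand side of one. That molecule contains a five-membered ring, closed through N2, O9, C8, C4 and C3. Two bonds form, the same in both members: C3-C4 joins the nitrone carbon to one ethene carbon, and O9-C8 joins the oxygen to the other. C3-N2 drops to a single bond, and C4-C8 drops to a single bond. N2 and O9 carry no formal charge on the right-hand side. The changed group is the substituent on C3: a tert-butyl group in the tert-butyl member, a 4-fluorophenyl group in the 4-fluorophenyl member. On the left-hand side it stands on the doubly bonded carbon of the nitrone; on the right-hand side it stands on the ring carbon C3, between N2 and C4. On each side it is bonded directly to an atom whose bonds change.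

Lower means more negative or less positive, and a lower member is named only where the two differ by more than 1.0 kcal/mol; reactants and products keep the structures optimised at B3LYP-D3(BJ)/def2-SVP, where their harmonic frequencies are computed as well; only the kind of energy changes; level and medium stay B3LYP-D3(BJ)/def2-SVP and the gas phase; both reaction energies are defined alike: the difference between the separate, relaxed molecules of the two sides, with the left-hand side subtracted; the zero-point-corrected energy of a molecule is its electronic energy together with what its harmonic vibrations hold at absolute zero. In electronic energy the reaction energy of the tert-butyl member is -29.9 kcal/mol and that of the 4-fluorophenyl member -26.0 kcal/mol; the two differ by 3.9 kcal/mol, with the tert-butyl member the lower. For the reaction energy in the zero-point-corrected energy the calculation returns -25.0 kcal/mol for the tert-butyl member and -21.4 kcal/mol for the 4-fluorophenyl member; the difference comes to 3.6 kcal/mol, and the lower value belongs to the tert-butyl member. The difference, the 4-fluorophenyl member's reaction energy less the tert-butyl member's, is itself a reaction energy: that of a formal exchange, the 4-fluorophenyl member's reaction run forwards and the tert-butyl member's run backwards. The shifts from electronic energy to the zero-point-corrected energy are +4.9 kcal/mol (the tert-butyl member) and +4.6 kcal/mol (the 4-fluorophenyl member): the difference goes from +3.9 kcal/mol to +3.6 kcal/mol, a change of 0.3 kcal/mol. For 286 pairs from 353 reactions of the class, the median sizes are 4.3 kcal/mol for the shift of a reaction energy and 0.2 kcal/mol for the change of a difference; in eight pairs out of ten the change stays at 0.5 kcal/mol or less; 195 pairs can be ranked in electronic energy, and in the zero-point-corrected energy the ranking is unchanged in 190, reversed in none and lost, as too close, in 5; this pair is part of that count. Looking ahead to the next pair of this class, the difference in the zero-point-corrected energy can be put equal to the one in electronic energy, a rule that is off by 0.5 kcal/mol or less eight times out of ten; of the 195 ranked pairs the ranking survives in 190; one reaction energy alone shifts by 4.3 kcal/mol in the median, at least double the 0.2 kcal/mol of a difference; whether the harmonic treatment is right in itself, these counts do not say. This pair: a change of 0.3 kcal/mol in the difference, within the 0.5 kcal/mol that covers eight pairs in ten; the tert-butyl member stays the lower member, in electronic energy and in the zero-point-corrected energy.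

How often such an estimate holds was counted on some computed cases of the class; for further cases it may hold less often.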